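The bonds at stake in `CC(=O)c1ccc([C:4](=O)[O:2]/[CH:6]=[CH:9]\[C:7](C)=[O:1])cc1>>CC(=O)c1ccc([C:4](=O)[O:1]/[C:7](C)=[CH:9]\[CH:6]=[O:2])cc1` are O1-C4, which forms, and O2-C4, which breaks. C4 is the carbonyl carbon of the acyl group, whose ring also carries an acetyl group. In the reactant C4 is bonded to O2, and O2 to C6. The chain runs on through C9 to C7, which holds the methyl group and the ketone oxygen O1.

The chain between the two oxygens changes as well. C7-C9 rises to a double bond and C6-O2 rises to a double bond, while O1-C7 drops to a single bond and C9-C6 drops to a single bond. C6 ends as an aldehyde carbon, and O1 ends as the ester oxygen on C7. As drawn, from left to right, this step is a 1,5-shift of an acyl group between the two oxygens of an enol ester of a 1,3-dicarbonyl compound.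

How high is the saddle point between these two structures, and what does "the barrier" mean for it? Which kind of energy is quoted, and from which zero? Energies are given in electronic energy at ωB97M-V/def2-TZVP//B3LYP-D3(BJ)/def2-SVP in the gas phase, unless something else is named, and a barrier is counted from the reactant at its lowest located minimum. Here the step has a barrier in electronic energy above the reactant at its lowest located minimum at ωB97M-V/def2-TZVP//B3LYP-D3(BJ)/def2-SVP in the gas phase that comes to 20.0 kcal/mol.

What becomes of that figure once the vibrations enter? The zero-point correction is the natural place to begin. The step then shows a barrier in electronic energy with zero-point energy above the reactant at its lowest located minimum at ωB97M-V/def2-TZVP//B3LYP-D3(BJ)/def2-SVP in the gas phase that comes to 18.9 kcal/mol.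

Enthalpy is the next kind of energy to ask about. The enthalpy of activation is the enthalpy of the transition state minus the enthalpy of the reactant. The calculation places here a barrier in enthalpy above the reactant at its lowest located minimum at ωB97M-V/def2-TZVP//B3LYP-D3(BJ)/def2-SVP in the gas phase that comes to 18.5 kcal/mol. Taken at the level of the geometries, going from electronic energy to enthalpy at B3LYP-D3(BJ)/def2-SVP in the gas phase lowers the barrier, counted from the reactant at its lowest located minimum, by 1.5 kcal/mol.

What does free energy make of the saddle point? The step comes out with a barrier in free energy (harmonic, 1 atm) above the reactant at its lowest located minimum at ωB97M-V/def2-TZVP//B3LYP-D3(BJ)/def2-SVP in the gas phase that comes to 20.0 kcal/mol.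

How far does the handling of the low modes count? With those modes treated apart, the optimised structures yield a barrier in free energy (low modes after Grimme, 1 atm) above the reactant at its lowest located minimum at ωB97M-V/def2-TZVP//B3LYP-D3(BJ)/def2-SVP in the gas phase that comes to 19.6 kcal/mol.

And the standard state? For the harmonic treatment the step has a barrier in free energy (harmonic, 1 M) above the reactant at its lowest located minimum at ωB97M-V/def2-TZVP//B3LYP-D3(BJ)/def2-SVP in the gas phase that comes to 20.0 kcal/mol. With the low modes treated apart it has a barrier in free energy (low modes after Grimme, 1 M) above the reactant at its lowest located minimum at ωB97M-V/def2-TZVP//B3LYP-D3(BJ)/def2-SVP in the gas phase that comes to 19.6 kcal/mol.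

From where has all this been counted? Each figure so far starts from the reactant at its lowest located minimum. The path itself begins at the minimum at its reactant end, and that point is a starting point of its own. Counted from there, the step has a barrier in electronic energy above the minimum at the reactant end of the path at ωB97M-V/def2-TZVP//B3LYP-D3(BJ)/def2-SVP in the gas phase that comes to 16.4 kcal/mol.

Where does the step lead? The path ends with a -0.3 kcal/mol reaction energy in electronic energy between the minima at the two ends of the path at B3LYP-D3(BJ)/def2-SVP in the gas phase. The step shows a 0.4 kcal/mol reaction energy in electronic energy between the minima at the two ends of the path at ωB97M-V/def2-TZVP//B3LYP-D3(BJ)/def2-SVP in the gas phase.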